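Bonds to be broken in `C[N:2]1[CH:6]=[C:8](Cc2ccccc2)[C:7](=O)[C:4]1=[O:3]>>C/[N:2]=[CH:6]/[C:8](Cc1ccccc1)=[C:7]=O.[C-:4]#[O+:3]`: N2-C4 and C4-C7. Bonds to be made: none between atoms that are unbonded in the reactant. The step drawn here, read from left to right, is a loss of carbon monoxide from a pyrrole-2,3-dione to an imidoylketene.

The reactant is a single neutral molecule with a five-membered ring: N2, C4, C7, C8 and C6, in that order around it. N2 carries a methyl group and is bonded to both C4 and C6. C4 is a carbonyl carbon with O3 on it, and it sits between N2 and C7. C7 is the second carbonyl carbon, its oxygen unlabelled, so the ring holds two carbonyl groups side by side. C8 carries a benzyl group and is double-bonded to C6, and C6 bears one hydrogen. The methyl group and the benzyl group have no bond that changes in this step.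

Cutting N2-C4 and C4-C7 opens the ring and sets C4 and O3 free as a separate molecule, carbon monoxide. C4-O3 rises to a triple bond, drawn with a formal negative charge on C4 and a formal positive charge on O3. Three bonds of the remaining chain change their order as drawn. N2-C6 rises to a double bond. C8-C6 drops to a single bond. C7-C8 rises to a double bond. The open-chain product is new in two places: a carbon-nitrogen double bond, with N2 bearing the methyl group and C6 its hydrogen, and a ketene unit, in which C7 holds double bonds to C8 and to its oxygen while C8 keeps the benzyl group.

Both barriers count from the reactant at its lowest located minimum, at B3LYP-D3(BJ)/def2-SVP, with geometries and harmonic frequencies of that level, as an ideal gas at 298.15 K and 1 atm; in this class one molecule passes through the saddle point. Added here are the changes in zero-point energy and thermal enthalpy and the entropy term, which is minus the temperature times the change in entropy. In electronic energy 46.1 kcal/mol, in free energy 41.5 kcal/mol: this reaction's correction comes to -4.6 kcal/mol. The entropy term alone comes to -2.0 kcal/mol: a single molecule keeps its translation and nearly all its rotation on the way to the saddle point. In the 176 reactions counted for this class the median correction is -4.8 kcal/mol, four in five from -5.5 kcal/mol to -4.2 kcal/mol; here it lies inside that range. A margin of 0.7 kcal/mol around the electronic barrier less 4.8 kcal/mol took in at least four in five of these reactions: keep it for a further reaction. Here: 46.1 kcal/mol less 4.8 kcal/mol leaves 41.3 kcal/mol, against 41.5 kcal/mol computed: 0.2 kcal/mol apart, inside the margin.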